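How far does the barrier of `CC(C)[C-:2]([N+:5]#[C:9]C)[C:4](C)=[O:8]>>CC(C)[c:2]1[n:5][c:9](C)[o:8][c:4]1C` differ from one level of theory to another?

Let us begin with the bonds. C9-O8 is the new bond, and it joins the carbonyl oxygen O8 on C4 to C9, the carbon that carries a methyl group and is triple-bonded to N5. In the drawing one bond forms and none breaks. The atoms O8, C4, C2, N5 and C9 already stand in an open chain, so C9-O8 closes a ring of five atoms. The bonds inside that chain are redrawn as well. C4-O8 drops to a single bond. C2-C4 gains double-bond character. C9-N5, drawn triple on the left, is part of the ring on the right. On the left C2, which also carries the isopropyl group, bears a formal negative charge and N5 a formal positive one; the right side carries no formal charges.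

The step drawn here, read from left to right, is a ring closure of a C-acyl nitrile ylide to an oxazole.

Now to where the structures come from. The saddle point and the minima on both sides were optimised at B3LYP-D3(BJ)/def2-SVP, and each other level is a single point on those geometries. That leaves three questions open. What does going from that level to each of the others do to the barrier? What barrier stands at each level? And what reaction energy? What follows is electronic energy at B3LYP-D3(BJ)/def2-SVP in the gas phase wherever nothing else is named, with each barrier counted from the reactant at its lowest located minimum.

Take the shifts one name at a time. Begin on the same basis set: in electronic energy in the gas phase, the change from B3LYP-D3(BJ)/def2-SVP to B3LYP/def2-SVP//B3LYP-D3(BJ)/def2-SVP moves the barrier, counted from the reactant at its lowest located minimum, by 0.1 kcal/mol, which counts as about the same. Keep the functional and take a new basis set: in electronic energy in the gas phase, the change from B3LYP-D3(BJ)/def2-SVP to B3LYP-D3(BJ)/def2-TZVP//B3LYP-D3(BJ)/def2-SVP moves the barrier, counted from the reactant at its lowest located minimum, by 0.1 kcal/mol, which counts as about the same. Now another functional with that basis set: in electronic energy in the gas phase, the change from B3LYP-D3(BJ)/def2-SVP to M06-2X/def2-TZVP//B3LYP-D3(BJ)/def2-SVP moves the barrier, counted from the reactant at its lowest located minimum, by 0.6 kcal/mol, which counts as about the same. Then a further functional on yet another basis set: in electronic energy in the gas phase, the change from B3LYP-D3(BJ)/def2-SVP to ωB97X-D/6-311+G(d,p)//B3LYP-D3(BJ)/def2-SVP moves the barrier, counted from the reactant at its lowest located minimum, by 1.0 kcal/mol, which counts as about the same. That functional also comes on the basis set we started with: in electronic energy in the gas phase, the change from B3LYP-D3(BJ)/def2-SVP to ωB97X-D/def2-SVP//B3LYP-D3(BJ)/def2-SVP moves the barrier, counted from the reactant at its lowest located minimum, by 0.9 kcal/mol, which counts as about the same.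

With the shifts told, we can turn to the barriers themselves, in the same order behind the geometry's own level. On the geometries optimised at B3LYP-D3(BJ)/def2-SVP, the saddle point's and those of the minima on both sides, the barrier in electronic energy above the reactant at its lowest located minimum in the gas phase comes to 4.5 kcal/mol at B3LYP-D3(BJ)/def2-SVP, 4.6 kcal/mol at B3LYP/def2-SVP, 4.6 kcal/mol at B3LYP-D3(BJ)/def2-TZVP, 5.1 kcal/mol at M06-2X/def2-TZVP, 3.5 kcal/mol at ωB97X-D/6-311+G(d,p) and 3.6 kcal/mol at ωB97X-D/def2-SVP.

The remaining question concerns the two ends of the step, the open chain and the closed ring. For the geometry's own level the calculation has a reaction energy in electronic energy between the separate, relaxed molecules of the two sides at B3LYP-D3(BJ)/def2-SVP in the gas phase that comes to -41.8 kcal/mol. The next two levels carry a reaction energy in electronic energy between the separate, relaxed molecules of the two sides at B3LYP/def2-SVP//B3LYP-D3(BJ)/def2-SVP in the gas phase that comes to -42.6 kcal/mol and a reaction energy in electronic energy between the separate, relaxed molecules of the two sides at B3LYP-D3(BJ)/def2-TZVP//B3LYP-D3(BJ)/def2-SVP in the gas phase that comes to -40.0 kcal/mol. After them stands a reaction energy in electronic energy between the separate, relaxed molecules of the two sides at M06-2X/def2-TZVP//B3LYP-D3(BJ)/def2-SVP in the gas phase that comes to -48.9 kcal/mol. The remaining two levels carry a reaction energy in electronic energy between the separate, relaxed molecules of the two sides at ωB97X-D/6-311+G(d,p)//B3LYP-D3(BJ)/def2-SVP in the gas phase that comes to -47.6 kcal/mol and a reaction energy in electronic energy between the separate, relaxed molecules of the two sides at ωB97X-D/def2-SVP//B3LYP-D3(BJ)/def2-SVP in the gas phase that comes to -49.8 kcal/mol.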